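At the reactant end of the path stands `CC(=O)NCC[N+](C)(C)[O-]`, with its reacting atoms labelled as `CC(=O)N[CH2:5][CH2:6][N+:9](C)(C)[O-:8]`. An acetyl group sits on the amide nitrogen, and that nitrogen is bonded to C5. C5 carries H5 and is joined to C6, and C6 is bonded to N9. N9 bears two methyl groups and O8, drawn with a plus sign on N9 and a minus sign on O8.

What has to happen to reach the products? The whole reaction is `CC(=O)N[CH2:5][CH2:6][N+:9](C)(C)[O-:8]>>CC(=O)N[CH:5]=[CH2:6].C[N:9](C)[OH:8]`. H5 has to leave C5 and end up on O8, so H5-O8 forms and H5-C5 breaks. C6-N9 breaks as well, and this sets free `CN(C)O`. What remains is `[CH2:6]=[CH:5]NC(C)=O`. C5-C6 rises to a double bond there.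

Several questions stay open. How high is the barrier? Where along the path does the transition state lie? Do H5-O8, H5-C5 and C6-N9 change together, or one after the other? And in how many stages does the path run?

To follow the bonds, a convention is needed: bond orders are Wiberg bond orders in the IAO basis and charges are IAO charges. For the heights along the way, energies are given in electronic energy at B3LYP-D3(BJ)/def2-SVP in the gas phase, unless something else is named, and a barrier is counted from the minimum at the reactant end of the path.

Three distances in the molecule are the ones to look at: from H5 to O8, from H5 to C5, and from C6 to N9. In the calculation, 3% into the stretch of the path in which the bonds change, the electronic energy at B3LYP-D3(BJ)/def2-SVP in the gas phase stands at 5.2 kcal/mol above the minimum at the reactant end of the path; H5-O8 is 1.87 Å long (bond order 0.07), H5-C5 is 1.11 Å long (0.86), C6-N9 is 1.62 Å long (0.83).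

How high is the top of the path? The calculation finds a barrier in electronic energy above the minimum at the reactant end of the path at B3LYP-D3(BJ)/def2-SVP in the gas phase that comes to 20.3 kcal/mol, alongside a barrier in electronic energy above the minimum at the reactant end of the path at ωB97M-V/def2-TZVP//B3LYP-D3(BJ)/def2-SVP in the gas phase that comes to 27.3 kcal/mol.

Where on the path does that top lie? The transition state comes at 36% of the stretch of the path in which the bonds change, and judged by how far the bond changes have come, the transition state is central.

The next place to look is the saddle point, with the same three distances. On the computed path, 36% into the stretch of the path in which the bonds change, the electronic energy at B3LYP-D3(BJ)/def2-SVP in the gas phase stands at 20.3 kcal/mol above the minimum at the reactant end of the path; H5-O8 is 1.22 Å long (bond order 0.45), H5-C5 is 1.39 Å long (0.43), C6-N9 is 2.00 Å long (0.45).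

Do the bonds change together, or one after the other? Each bond has its own place on the path. H5-O8 is half changed at 35% of the stretch of the path in which the bonds change, H5-C5 is half changed at 35% of that stretch, and C6-N9 is half changed at 36% of that stretch. H5-C5 and H5-O8 are about equally far along at the transition state, and at the transition state, H5-C5 and C6-N9 are about equally far along. As for the stages, the path runs in one stage.

What remains is the product end of the stretch, with `[CH2:6]=[CH:5]NC(C)=O` and `C[N:9](C)[OH:8]` as the species to come. Once more the three distances describe the molecule. According to the calculation, 97% into the stretch of the path in which the bonds change, the electronic energy at B3LYP-D3(BJ)/def2-SVP in the gas phase stands at 4.7 kcal/mol above the minimum at the reactant end of the path; H5-O8 is 0.98 Å long (bond order 0.82), H5-C5 is 2.09 Å long (0.04), C6-N9 is 2.60 Å long (0.06).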